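`O=[C:5]1[CH:1]=[CH:8][C@@:4]1(F)c1ccco1`

Fluorine and a furan ring share C4, directly bonded to the ketone carbon C5, in the step `O=[C:5]1[CH:1]=[CH:8][C@@:4]1(F)c1ccco1>>O=[C:5]=[CH:1]/[CH:8]=[C:4](\F)c1ccco1`. The step drawn here, read from left to right, is an electrocyclic ring opening of a cyclobutenone to a vinylketene.

The reactant is a four-membered ring of carbon atoms carrying one ketone and one ring double bond. Going round the ring: C5 holds the ketone oxygen and is bonded to C1 and C4; C1 and C8 each carry one hydrogen and share the ring double bond; C8 is bonded to C4, which closes the ring. C4 is the one saturated ring carbon. With fluorine, the furan ring, C5 and C8 on it, C4 holds four different groups, so it is a stereocentre, drawn as a single configuration. The furan ring is joined to C4 through the carbon next to its own oxygen, and its atoms carry no labels.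

Four bonds change. C5-C4 breaks, C5-C1 rises to a double bond, C8-C4 rises to a double bond, and C1-C8 drops to a single bond. The product, `O=[C:5]=[CH:1]/[CH:8]=[C:4](\F)c1ccco1`, is an open chain with no four-membered ring left. C5 now bears only its oxygen and C1, with a double bond to each, which makes the ketene end of the chain. C4 now bears fluorine and the furan ring on a new double bond to C8, and the stereocentre is gone. As drawn, fluorine and C1 stand on the same side of that double bond, with the furan ring on the opposite side.

Electronic energies in the gas phase, barriers from the minimum at the reactant end of the path; both levels on geometries from B3LYP-D3(BJ)/def2-SVP. This step's barrier reads 30.7 kcal/mol at M06-2X/def2-TZVP and 32.5 kcal/mol at ωB97M-V/def2-TZVP, a move by +1.8 kcal/mol. That move has a median of +1.0 kcal/mol in its class (95 steps computed alike) and runs from +0.6 kcal/mol to +1.5 kcal/mol in eight of ten: this step lies over the upper end of that span. For a next step of this class computed alike: add the class's median to the barrier at M06-2X/def2-TZVP and allow for 0.5 kcal/mol: in eight of ten or more of these steps the sum lay that near the barrier at ωB97M-V/def2-TZVP. On this step itself 30.7 kcal/mol with the median added gives 31.7 kcal/mol, 0.8 kcal/mol from the 32.5 kcal/mol at ωB97M-V/def2-TZVP: outside that allowance; taken as it is, the barrier at M06-2X/def2-TZVP misses that at ωB97M-V/def2-TZVP by 1.8 kcal/mol; this step is itself among the 95 steps counted.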